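The bonds to make in `COC(=O)[N-:7][N+:2](C)=[CH2:5].CO[C:9](C)=[CH2:1]>>COC(=O)[N:7]1[N:2](C)[CH2:5][CH2:1][C@@:9]1(C)OC` are C5-C1 and N7-C9. The step drawn here, read from left to right, is a 1,3-dipolar cycloaddition of an azomethine imine to an alkene. The first molecule, `[CH2:5]=[N+:2](C)[N-:7]C(=O)OC`, is a chain of three atoms with C5 at one end, N7 at the other and N2 in the middle. N2 carries the positive charge and a methyl group, and it is double-bonded to C5, a methylene carbon. N7 carries the negative charge and a methoxycarbonyl group. The second molecule, `[CH2:1]=[C:9](C)OC`, has its double bond between C1, a methylene end, and C9, and C9 bears a methyl group and a methoxy group. No bond is lost outright. The double bond C5-N2 drops to a single bond. The double bond C1-C9 drops to a single bond as well. In the product, `COC(=O)[N:7]1[N:2](C)[CH2:5][CH2:1][C@@:9]1(C)OC`, a five-membered ring runs through N7, N2, C5, C1 and C9 and back to N7, and both nitrogens are neutral as drawn. C9 is a stereocentre in that drawing, with N7, C1, the methyl group and the methoxy group around it. A solvent model enters by single points alone, on the geometries optimised in the gas phase; the level is B3LYP-D3(BJ)/def2-SVP throughout, and the kind of energy is electronic; a barrier is counted from the separated molecules. This step's barrier stands at 3.7 kcal/mol in a conductor-like polarizable continuum model of acetonitrile and at 3.3 kcal/mol in the SMD (solvation model based on density) continuum model of acetonitrile: a change of -0.4 kcal/mol. Across the 247 steps counted in this class, the same change of model shifts the barrier by -0.7 kcal/mol in the median, and by -1.2 kcal/mol to -0.4 kcal/mol in eight of ten; this step, itself counted, lies at the upper edge of that span. As for a further step of this class, the barrier in the conductor-like model of acetonitrile less 0.7 kcal/mol serves as the estimate of the one in the SMD model of acetonitrile; the margin on that is 0.5 kcal/mol, the span's greatest distance from the median; the margin is on the shift alone, not on how true either model is; with 0.5 kcal/mol of margin on 0.7 kcal/mol, eight cases of ten share the sign of the shift, while its size runs from -1.2 kcal/mol to -0.4 kcal/mol. Taking this step as the case, 3.7 kcal/mol less 0.7 kcal/mol is 3.0 kcal/mol, beside 3.3 kcal/mol computed in the SMD model of acetonitrile; the gap, 0.3 kcal/mol, lies inside the margin; with nothing taken off the gap would be 0.4 kcal/mol.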